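Let us start with what is drawn on the board, `CC(C)(C)O[C@@H:5]([CH2:8][CH:1]=[CH2:6])[CH:4]=[CH2:2]`. C5 is a saturated carbon that carries the tert-butoxy oxygen, a vinyl group through C4, and an allyl group through C8. The two terminal alkene carbons are C2 and C6. In the product, `CC(C)(C)O/[CH:5]=[CH:4]/[CH2:2][CH2:6][CH:1]=[CH2:8]`, the oxygen sits on an alkene carbon, and the chain ends in a vinyl group at C1 and C8.

We read the bond changes off the two drawings. C6-C2 forms. C8-C5 breaks. C1-C8 rises to a double bond and C5-C4 rises to a double bond. C6-C1 drops to a single bond and C4-C2 drops to a single bond. The reacting atoms C1, C6, C2, C4, C5 and C8 close a ring of six atoms at the transition state, and its shape is a chair.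

What would one say from the structures alone? The forecaster reasoned that the oxygen lone pair could donate into the developing double bond at C5 while the bonds are still changing. It reasoned that this should weaken the breaking bond, so the barrier was expected to lie below that of a diene without substituents. The forecaster assumed that the alkoxy group would take a pseudo-equatorial place in the chair, and that no extra penalty should be added. For the reaction energy, the forecaster argued that one terminal alkene would be traded for a disubstituted alkene conjugated with the oxygen. It expected the step to release energy on that account.

Now we need an energy, and with it a convention: the level is ωB97M-V/def2-TZVP//B3LYP-D3(BJ)/def2-SVP in the gas phase and the energies are given in electronic energy, unless something else is named; a barrier is counted from the reactant at its lowest located minimum. For this saddle point we write down a barrier of 37.9 kcal/mol in electronic energy above the reactant at its lowest located minimum at ωB97M-V/def2-TZVP//B3LYP-D3(BJ)/def2-SVP in the gas phase. On the height of the climb, the blind forecast of 31.0 kcal/mol for the barrier in electronic energy above the reactant at its lowest located minimum at ωB97M-V/def2-TZVP//B3LYP-D3(BJ)/def2-SVP in the gas phase was 6.9 kcal/mol too low. Across the two sides we have a -2.2 kcal/mol reaction energy in electronic energy between the separate, relaxed molecules of the two sides at ωB97M-V/def2-TZVP//B3LYP-D3(BJ)/def2-SVP in the gas phase. The blind forecast of -5.0 kcal/mol for the reaction energy in electronic energy between the separate, relaxed molecules of the two sides at ωB97M-V/def2-TZVP//B3LYP-D3(BJ)/def2-SVP in the gas phase was 2.8 kcal/mol too low.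

Next we ask from where we count. A second starting point is the end of the path itself, and from it we get a barrier of 36.8 kcal/mol in electronic energy above the minimum at the reactant end of the path at ωB97M-V/def2-TZVP//B3LYP-D3(BJ)/def2-SVP in the gas phase.

Then we keep the geometries and change the level: on the geometries optimised at B3LYP-D3(BJ)/def2-SVP, the saddle point's and those of the minima on both sides, the barrier in electronic energy above the reactant at its lowest located minimum in the gas phase comes to 31.1 kcal/mol at B3LYP-D3(BJ)/def2-SVP, 35.5 kcal/mol at M06-2X/6-311+G(d,p), 31.8 kcal/mol at PBE0-D3(BJ)/def2-TZVP and 37.9 kcal/mol at ωB97M-V/def2-TZVP. Against the geometry's own level, in electronic energy in the gas phase, the change from B3LYP-D3(BJ)/def2-SVP to M06-2X/6-311+G(d,p)//B3LYP-D3(BJ)/def2-SVP raises the barrier, counted from the reactant at its lowest located minimum, by 4.3 kcal/mol. For the other functional, in electronic energy in the gas phase, the change from B3LYP-D3(BJ)/def2-SVP to PBE0-D3(BJ)/def2-TZVP//B3LYP-D3(BJ)/def2-SVP moves the barrier, counted from the reactant at its lowest located minimum, by 0.7 kcal/mol, which counts as about the same.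

The media come at the end. For acetonitrile as a continuum, going from the gas phase to a conductor-like polarizable continuum model of acetonitrile at B3LYP-D3(BJ)/def2-SVP, in electronic energy, moves the barrier, counted from the reactant at its lowest located minimum, by 0.5 kcal/mol, which counts as about the same. With the second model of that solvent, going from the gas phase to the SMD (solvation model based on density) continuum model of acetonitrile at B3LYP-D3(BJ)/def2-SVP, in electronic energy, lowers the barrier, counted from the reactant at its lowest located minimum, by 1.1 kcal/mol. Turning to toluene, going from the gas phase to a conductor-like polarizable continuum model of toluene at B3LYP-D3(BJ)/def2-SVP, in electronic energy, moves the barrier, counted from the reactant at its lowest located minimum, by 0.2 kcal/mol, which counts as about the same. And finally, going from the gas phase to the SMD (solvation model based on density) continuum model of toluene at B3LYP-D3(BJ)/def2-SVP, in electronic energy, moves the barrier, counted from the reactant at its lowest located minimum, by 0.7 kcal/mol, which counts as about the same.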